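Look first at what hangs on the reacting atoms. In `CC(=O)[C:3]#[N+:5][O-:9]` the carbon C3 carries an acetyl group and is joined through N5 to the oxygen O9, with a formal positive charge on N5 and a negative one on O9. In `CCOC(=O)[C:1]#[CH:7]` the carbon C1 carries the ethyl ester group, while C7 carries only a hydrogen. Which bonds must appear? C3-C7 forms and O9-C1 forms, and no bond is broken outright. The product `CCOC(=O)[c:1]1[cH:7][c:3](C(C)=O)[n:5][o:9]1` contains a ring of five atoms, with the acetyl group on C3 and the ester group on C1.

What would you say about the energies from the drawings alone? A forecaster reasoned that both partners carry an electron-withdrawing group, which should slow the reaction somewhat. It reasoned that the dipole is reactive all the same, and that the ester should make the alkyne a decent partner. The forecaster expected some cost from bending two linear fragments. For the reaction energy, the forecaster reasoned that two weak pi bonds would be traded for two sigma bonds in a stabilised ring, so it expected a strong release of energy.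

Now you need a convention: unless something else is named, an energy here is an electronic energy at ωB97M-V/def2-TZVP on geometries from B3LYP-D3(BJ)/def2-SVP in the gas phase, and a barrier is counted from the separated molecules. The saddle point, where the reacting atoms form a ring of five atoms, has a barrier in electronic energy above the separated molecules at ωB97M-V/def2-TZVP//B3LYP-D3(BJ)/def2-SVP in the gas phase that comes to 9.0 kcal/mol. On the height of that climb, the blind forecast of 12.0 kcal/mol for the barrier in electronic energy above the separated molecules at ωB97M-V/def2-TZVP//B3LYP-D3(BJ)/def2-SVP in the gas phase came out 3.0 kcal/mol too high. The blind forecast of -62.0 kcal/mol for the reaction energy in electronic energy between the separate, relaxed molecules of the two sides at ωB97M-V/def2-TZVP//B3LYP-D3(BJ)/def2-SVP in the gas phase came out 28.9 kcal/mol too high.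

Is that one figure the barrier? It is one of several figures for this saddle point. Start with the vibrations: going from electronic energy to electronic energy with zero-point energy at B3LYP-D3(BJ)/def2-SVP in the gas phase moves the barrier, counted from the separated molecules, by 0.4 kcal/mol, which counts as about the same. The enthalpy of activation is the difference in heat content between the saddle point and the starting molecules, thermal energy included. For this step, going from electronic energy to enthalpy at B3LYP-D3(BJ)/def2-SVP in the gas phase moves the barrier, counted from the separated molecules, by 0.2 kcal/mol, which counts as about the same. What happens with the free energy? There, going from electronic energy to free energy (harmonic, 1 atm) at B3LYP-D3(BJ)/def2-SVP in the gas phase raises the barrier, counted from the separated molecules, by 12.5 kcal/mol. You then have a barrier in free energy (harmonic, 1 atm) above the separated molecules at ωB97M-V/def2-TZVP//B3LYP-D3(BJ)/def2-SVP in the gas phase that comes to 21.5 kcal/mol. Treat the low modes another way, and the calculation arrives at a barrier in free energy (low modes after Grimme, 1 atm) above the separated molecules at ωB97M-V/def2-TZVP//B3LYP-D3(BJ)/def2-SVP in the gas phase that comes to 22.6 kcal/mol. Finally change the standard state as well, and you quote a barrier in free energy (low modes after Grimme, 1 M) above the separated molecules at ωB97M-V/def2-TZVP//B3LYP-D3(BJ)/def2-SVP in the gas phase that comes to 20.7 kcal/mol.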